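`COC(=O)[N-:8][N+:3](C)=[CH2:2].NC(=O)[CH:9]=[CH2:6]`

Two new bonds have to be made, C2-C6 and N8-C9, and two double bonds have to become single bonds, C2-N3 and C6-C9, in the reaction as drawn: `COC(=O)[N-:8][N+:3](C)=[CH2:2].NC(=O)[CH:9]=[CH2:6]>>COC(=O)[N:8]1[N:3](C)[CH2:2][CH2:6][C@@H:9]1C(N)=O`. As drawn, from left to right, this step is a 1,3-dipolar cycloaddition of an azomethine imine to an alkene.

The molecule `[CH2:2]=[N+:3](C)[N-:8]C(=O)OC` brings a chain of three atoms, C2, N3 and N8. C2 is a methylene end, joined to N3 by a double bond. N3 carries the formal positive charge and a methyl group. N8 carries the formal negative charge and a methoxycarbonyl group, whose carbonyl carbon is bonded directly to it. The two nitrogens are joined by a single bond, and that bond stays in place through the step.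

The partner `[CH2:6]=[CH:9]C(N)=O` is acrylamide. Its double bond joins C6, a methylene end, to C9, which bears one hydrogen and a primary amide group. Nothing else sits at either alkene carbon.

In the step as drawn, the two methylene ends meet: C2-C6 forms between them. At the other end of the chain, N8-C9 forms, linking the nitrogen that bears the methoxycarbonyl group to the carbon that bears the amide. C2-N3 drops to a single bond, and C6-C9 drops to a single bond. No sigma framework is cut anywhere.

The product `COC(=O)[N:8]1[C@@H:9](C(N)=O)[CH2:6][CH2:2][N:3]1C` is a neutral five-membered ring holding two adjacent nitrogens and three carbons, with both formal charges gone. C9 is now a stereocentre, drawn as one configuration, and carries the amide group, a hydrogen, N8 and C6.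

The geometries come from B3LYP-D3(BJ)/def2-SVP; the barriers, electronic energies in the gas phase, count from the complex of the two partners. Counted from the separated molecules this step's barrier at B3LYP-D3(BJ)/def2-SVP is negative, -7.3 kcal/mol: the two first bind to a complex 12.0 kcal/mol below them, and the saddle point still lies below where they started; so the barriers here count from that complex. One caution: in a basis of this size each partner borrows the other's basis functions once the two are close, which lowers the complex and the transition state by a few kcal/mol against the separated molecules (basis-set superposition). Between B3LYP-D3(BJ)/def2-SVP and B3LYP-D3(BJ)/def2-TZVP this step's barrier moves by +2.2 kcal/mol: from 4.7 kcal/mol to 6.9 kcal/mol. The 133 steps of its class computed alike show +2.3 kcal/mol in the median for that change, eight of ten between +1.6 kcal/mol and +2.9 kcal/mol: this step lies inside that span. The barrier at B3LYP-D3(BJ)/def2-SVP with the class's median added came within 0.7 kcal/mol of the barrier at B3LYP-D3(BJ)/def2-TZVP in eight of ten or more of these steps: allow for as much on a next step of the class. For this step the sum is 7.0 kcal/mol and the barrier at B3LYP-D3(BJ)/def2-TZVP 6.9 kcal/mol: 0.1 kcal/mol apart, within the allowance; taken as it is, the barrier at B3LYP-D3(BJ)/def2-SVP misses that at B3LYP-D3(BJ)/def2-TZVP by 2.2 kcal/mol; this step is itself among the 133 steps counted.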